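The forecaster looked at `O=c1o[cH:3][cH:5][cH:2][c:9]1C(F)(F)F.c1csc([C:4]#[CH:6])c1>>O=C1O[C@H:3]2[CH:5]=[CH:2][C@:9]1(C(F)(F)F)[CH:6]=[C:4]2c1cccs1` and thought first of the pyrone ring as a four-carbon diene facing a two-atom alkyne. As drawn, from left to right, this step is a Diels-Alder reaction of a 2-pyrone with an alkyne. Partner A is `O=c1o[cH:3][cH:5][cH:2][c:9]1C(F)(F)F`, which bears C2, C3, C5 and C9, and partner B is `[CH:6]#[C:4]c1cccs1`, which bears C4 and C6. As drawn, the ring of partner A has six atoms: the carbonyl carbon, the ring oxygen and the four carbons C3, C5, C2 and C9. C3 is bonded to the ring oxygen, and C9 bears the trifluoromethyl group. In partner B the thienyl ring stands on C4, and C6 is the terminal alkyne carbon. Two bonds form in this step, C9-C6 and C3-C4, and the product is a bicyclic lactone in which C9 carries four carbon substituents.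

The forecaster reasoned that the lactone and the trifluoromethyl group would make the ring poor in electrons and, mistakenly, that they would make C9 its electrophilic end, which in this pyrone is C3. It reasoned that the thienyl ring would donate into the triple bond and make C6 the nucleophilic end. The forecaster expected a strong early contact of C9 with C6 and a C3-C4 bond that would lag, since C4 should be the less nucleophilic end. The C9-C6 distance should therefore be noticeably shorter than the C3-C4 distance. The forecaster thought the barrier would be raised by the stabilisation the ring would have to give up, by a sluggish alkyne and by C9 turning quaternary. It expected the donor-acceptor match to offset these costs only in part. The forecaster pictured both new bonds still long and the ring only partly puckered at the saddle point. The forecaster concluded that the transition state would be central.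

The optimised transition state has C9-C6 at 2.17 Å at the transition state. The forecast of 2.15 Å for C9-C6 came out 0.02 Å too short, which counts as a hit. The other new bond stands at C3-C4 at 2.26 Å. The forecast of 2.40 Å for C3-C4 came out 0.14 Å too long, which counts as a hit. The product end of the path has C9-C6 at 1.53 Å at the product end of the path and C3-C4 at 1.53 Å.

Lengths are one measure of the saddle point, and bond orders are another. The bond orders are of Wiberg's kind, in the IAO basis and the charges are IAO charges, at B3LYP-D3(BJ)/def2-SVP. The two new bonds show a C9-C6 bond order of 0.36 at the transition state and a C3-C4 bond order of 0.31. The alkyne unit has a C6-C4 bond order of 2.35. Within the ring the calculation has a C2-C5 bond order of 1.46, a C9-C2 bond order of 1.34 and a C5-C3 bond order of 1.38. C9-C6 has made 37% of its change in bond order, and C3-C4 has made 32% of its change in bond order. The two forming bonds have made 35% of their change in bond order on average, with a synchronicity of 0.93 at the transition state. Along the path C9-C6 and C3-C4 change together, and the path runs in one stage. The blind forecast that the transition state would be central does not hold: the transition state is early.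

For the frontier orbitals of the two molecules, the gap from the HOMO of partner B to the LUMO of partner A at B3LYP-D3(BJ)/def2-SVP, 3.8 eV, is smaller than the gap from the HOMO of partner A to the LUMO of partner B at B3LYP-D3(BJ)/def2-SVP, 6.0 eV. The energies of the step come next. Energies are given in enthalpy at ωB97M-V/def2-TZVP//B3LYP-D3(BJ)/def2-SVP in the gas phase, unless something else is named, and a barrier is counted from the complex of the two partners. The electronic distortion energy of partner B at B3LYP-D3(BJ)/def2-SVP in the gas phase, 15.4 kcal/mol, is smaller than that of partner A, 20.6 kcal/mol. Opposite these costs stands an electronic interaction energy of -17.8 kcal/mol between the two distorted partners at the transition state at B3LYP-D3(BJ)/def2-SVP in the gas phase. The step as a whole comes with a -32.1 kcal/mol reaction energy in enthalpy between the minima at the two ends of the path at ωB97M-V/def2-TZVP//B3LYP-D3(BJ)/def2-SVP in the gas phase. Counted from the separated molecules, the calculation has a barrier in electronic energy above the separated molecules at B3LYP-D3(BJ)/def2-SVP in the gas phase that comes to 18.3 kcal/mol. The last of the barriers here is a barrier in enthalpy above the complex of the two partners at ωB97M-V/def2-TZVP//B3LYP-D3(BJ)/def2-SVP in the gas phase that comes to 28.6 kcal/mol. The blind forecast of 26.0 kcal/mol for the barrier in enthalpy above the complex of the two partners at ωB97M-V/def2-TZVP//B3LYP-D3(BJ)/def2-SVP in the gas phase came out 2.6 kcal/mol too low.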